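In `[CH:5]#[N+:9][S-:7].CO[C:3]1=[CH:6]CCCC1=O>>CO[C@:3]12C(=O)CCC[C@H:6]1[S:7][N:9]=[CH:5]2`, two bonds have to be made, C5-C3 and S7-C6, and no pair of atoms has to be parted. As drawn, from left to right, this step is a 1,3-dipolar cycloaddition of a nitrile sulfide to an alkene. The nitrile sulfide is an open chain of three heavy atoms: C5 carries one hydrogen and is drawn with a triple bond to N9, N9 bears the formal positive charge, and the terminal atom S7 bears the formal negative charge. The alkene is a six-membered ring ketone. Its ring double bond joins C3 and C6; C3 carries a methoxy group and is bonded to the carbonyl carbon, while C6 carries one hydrogen and is bonded to a methylene group, and two further methylene groups complete the ring. The product is one molecule with two fused rings. Its new five-membered ring runs through C3, C5, N9, S7 and C6 and shares C3-C6 with the six-membered ring. C3-C6 drops to a single bond. C5-N9 is drawn double in the product, and N9 and S7 carry no formal charge there. At C3 the product has four neighbours: the methoxy oxygen, the carbonyl carbon, C5 and C6. At C6 they are the hydrogen, a methylene carbon, C3 and S7. All energies are electronic energies in the gas phase; by reaction energy is meant the difference between the separate, relaxed molecules of the two sides; the two levels differ in how the energy is computed, not in the structures: the geometries are those of B3LYP-D3(BJ)/def2-SVP. This step's reaction energy is -38.2 kcal/mol at M06-2X/def2-TZVP and -44.3 kcal/mol at ωB97M-V/def2-TZVP; that is a shift of -6.1 kcal/mol. For this class (792 counted steps), the shift has a median of -6.0 kcal/mol, eight of ten from -6.6 kcal/mol to -5.3 kcal/mol; this step is among those counted and lies inside that span. For a further step of this class, the reaction energy at ωB97M-V/def2-TZVP is estimated as the one at M06-2X/def2-TZVP less 6.0 kcal/mol, allowing 0.7 kcal/mol (how far that span reaches from its median); such a margin covers the move from one level to the other and says nothing of the error left at the second. Applied to this step, the rule turns -38.2 kcal/mol into -44.2 kcal/mol (less 6.0 kcal/mol), against -44.3 kcal/mol at ωB97M-V/def2-TZVP, a gap of 0.1 kcal/mol, inside the margin.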